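Start with the groups at the reacting atoms, as drawn: `C=CC[N+:6](=[CH2:9])[O-:3].Cl[C:8]#[CH:1]>>C=CC[N:6]1[CH2:9][CH:1]=[C:8](Cl)[O:3]1`. As drawn, from left to right, this step is a 1,3-dipolar cycloaddition of a nitrone to an alkyne.

The nitrone, `C=CC[N+:6](=[CH2:9])[O-:3]`, has three reacting atoms in a row: C9, N6 and O3. C9 is a plain methylene end, with two hydrogens and a double bond to N6. N6 carries the formal plus charge and, as its third substituent, an allyl group, whose own carbon-carbon double bond is not among the bonds that change. O3 carries the formal minus charge and is bonded to N6 alone. The alkyne, `Cl[C:8]#[CH:1]`, brings two reacting atoms joined by a triple bond. C1 is the terminal carbon and bears one hydrogen. C8 bears the chlorine. The two ends of the alkyne differ, and the drawing says which goes where: the methylene carbon meets the hydrogen-bearing carbon, and the oxygen meets the chlorine-bearing carbon. Two bonds form, C9-C1 and O3-C8. C9-N6 drops to a single bond, and C1-C8 drops from a triple to a double bond. At the saddle point the reacting atoms form a ring of five atoms. The new molecule, `C=CC[N:6]1[CH2:9][CH:1]=[C:8](Cl)[O:3]1`, is a five-membered ring with nitrogen and oxygen bonded to each other and no formal charges left. In it C1 keeps its hydrogen, C8 its chlorine and N6 its allyl group.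

On geometries from B3LYP-D3(BJ)/def2-SVP throughout: electronic energies in the gas phase, with barriers from the separated molecules. The barrier of this step: 7.5 kcal/mol at B3LYP-D3(BJ)/def2-SVP; 10.9 kcal/mol at B3LYP-D3(BJ)/def2-TZVP; the move, +3.4 kcal/mol. In its class, 194 steps computed alike, the same change comes to +4.6 kcal/mol in the median and to between +3.8 kcal/mol and +5.4 kcal/mol in eight of ten: this step lies under the lower end of that span. The barrier at B3LYP-D3(BJ)/def2-SVP with the class's median added came within 0.8 kcal/mol of the barrier at B3LYP-D3(BJ)/def2-TZVP in eight of ten or more of these steps: allow for as much on a next step of the class. On this step itself 7.5 kcal/mol with the median added gives 12.1 kcal/mol, 1.2 kcal/mol from the 10.9 kcal/mol at B3LYP-D3(BJ)/def2-TZVP: outside that allowance; without the median added the miss is 3.4 kcal/mol; this step is itself among the 194 steps counted.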